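At the reactant end of the path, every bond still stands as drawn on the left of the reaction `O=C1CC[N+:1](=[CH2:4])[N-:3]1.COC(=O)OC[C:6]#[CH:7]>>COC(=O)OC[C:6]1=[CH:7][N:3]2C(=O)CC[N:1]2[CH2:4]1`.

The step drawn here, read from left to right, is a 1,3-dipolar cycloaddition of an azomethine imine to an alkyne.

The left-hand molecule, `[CH2:4]=[N+:1]1CCC(=O)[N-:3]1`, is a five-membered ring of three carbons and two nitrogens, and one of the carbons carries the carbonyl oxygen. N1 holds the formal positive charge and a double bond out of the ring to the methylene carbon C4. N3, its neighbour in the ring, holds the formal negative charge and is bonded to the carbonyl carbon. The other molecule, `[CH:7]#[C:6]COC(=O)OC`, is a terminal alkyne: C7 carries the hydrogen, and C6 carries a methylene group that leads through oxygen to a methyl carbonate.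

On the right, in `COC(=O)OC[C:6]1=[CH:7][N:3]2C(=O)CC[N:1]2[CH2:4]1`, two bonds have formed, C4-C6 and N3-C7. Read from the drawing, C4 meets the inner alkyne carbon C6, and N3 meets the terminal carbon C7. C4-N1 drops to a single bond, and C6-C7 is drawn triple on the left and double on the right. The formal charges on N1 and N3 are gone in the drawing. The new ring is made up of N1, C4, C6, C7 and N3. The product holds two five-membered rings that share the bond between the nitrogens.

Energies and bond orders now come in. Unless something else is named, an energy here is an electronic energy at B3LYP-D3(BJ)/def2-SVP in the gas phase and a barrier is counted from the complex of the two partners. The bond orders are of Wiberg's kind, in the IAO basis. The atoms to watch are the pairs C4 with C6 and N3 with C7: 2% of the way along the stretch of the path in which the bonds change, the electronic energy at B3LYP-D3(BJ)/def2-SVP in the gas phase lies 6.7 kcal/mol above the complex of the two partners; C4-C6 measures 2.70 Å (bond order 0.06), N3-C7 measures 2.53 Å (0.06).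

Where does the transition state lie? The transition state is reached at 37% of the stretch of the path in which the bonds change.

How high is it? The calculation gives a 14.3 kcal/mol barrier at B3LYP-D3(BJ)/def2-SVP in the gas phase, in electronic energy, above the complex of the two partners. Beside it stands a 16.8 kcal/mol barrier at ωB97M-V/def2-TZVP//B3LYP-D3(BJ)/def2-SVP in the gas phase, in electronic energy, above the complex of the two partners.

How far have the two forming bonds come there? The two forming bonds have made 29% of their change in bond order at the transition state, on average: by that measure (under 40% early, over 60% late) it is early; where it lies on the way, in per cent of the stretch, is another measure.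

The path has a single stage. C4-C6 and N3-C7 are once more the bonds to look at. 74% of the way along the stretch of the path in which the bonds change, the electronic energy at B3LYP-D3(BJ)/def2-SVP in the gas phase lies 10.4 kcal/mol below the complex of the two partners; C4-C6 measures 1.69 Å (bond order 0.86), N3-C7 measures 1.86 Å (0.74). At 74% of that stretch the path is not yet at its end: the energy there lies 42.6 kcal/mol above the minimum at the product end of the path. The step carries a reaction energy of -53.0 kcal/mol at B3LYP-D3(BJ)/def2-SVP in the gas phase, in electronic energy, between the minima at the two ends of the path.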